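How high is the barrier for `COC(=O)[C:6](/[CH:9]=[CH:7]/C1OCCO1)=[N+:2]=[N-:8]>>COC(=O)[C:6]1=[CH:9][C@H:7](C2OCCO2)[N:8]=[N:2]1`, and how far does that number differ from one level of theory to the next?

C7-N8 has to be made: it is the one new bond, and it closes the ring. Then C7-C9 and C6-N2 drop to single bonds and C9-C6 rises to a double bond. N2-N8 is drawn as a double bond on both sides. Walk round the drawn product and you pass C6, C9, C7, N8 and N2, a ring of five atoms. C6 keeps the ester group, C7 keeps its hydrogen and the side ring with two oxygen atoms, and both nitrogen atoms stay in the molecule. As drawn, from left to right, this step is a 1,5-electrocyclisation of a vinyldiazo compound to a 3H-pyrazole.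

Now to your question, which really has three parts. How high is the saddle point above the open diazo compound? How far does that height differ between levels? And what separates the two ends of the path? The saddle point and the minima on both sides were optimised at B3LYP-D3(BJ)/def2-SVP. Every other level you meet below is a single point on those geometries. What follows is electronic energy at B3LYP-D3(BJ)/def2-SVP in the gas phase wherever nothing else is named, with each barrier counted from the minimum at the reactant end of the path.

Let us take the shifts before the barriers, one level at a time. We keep the functional of the geometry and change its basis set: going from B3LYP-D3(BJ)/def2-SVP to B3LYP-D3(BJ)/def2-TZVP//B3LYP-D3(BJ)/def2-SVP, in electronic energy in the gas phase, moves the barrier, counted from the minimum at the reactant end of the path, by 0.5 kcal/mol, which counts as about the same. Now comes a second functional, in two basis sets. Going from B3LYP-D3(BJ)/def2-SVP to M06-2X/6-311+G(d,p)//B3LYP-D3(BJ)/def2-SVP, in electronic energy in the gas phase, raises the barrier, counted from the minimum at the reactant end of the path, by 2.9 kcal/mol. With the other basis set of that pair, going from B3LYP-D3(BJ)/def2-SVP to M06-2X/6-31G(d)//B3LYP-D3(BJ)/def2-SVP, in electronic energy in the gas phase, raises the barrier, counted from the minimum at the reactant end of the path, by 2.3 kcal/mol. A third functional comes next, again in two basis sets. Going from B3LYP-D3(BJ)/def2-SVP to ωB97X-D/def2-SVP//B3LYP-D3(BJ)/def2-SVP, in electronic energy in the gas phase, raises the barrier, counted from the minimum at the reactant end of the path, by 2.0 kcal/mol. With its other basis set, going from B3LYP-D3(BJ)/def2-SVP to ωB97X-D/def2-TZVP//B3LYP-D3(BJ)/def2-SVP, in electronic energy in the gas phase, raises the barrier, counted from the minimum at the reactant end of the path, by 1.6 kcal/mol.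

With the shifts in hand, we can turn to the barriers themselves, in the same order of levels. On the geometries optimised at B3LYP-D3(BJ)/def2-SVP, the saddle point's and those of the minima on both sides, the barrier in electronic energy above the minimum at the reactant end of the path in the gas phase comes to 29.8 kcal/mol at B3LYP-D3(BJ)/def2-SVP, 29.3 kcal/mol at B3LYP-D3(BJ)/def2-TZVP, 32.7 kcal/mol at M06-2X/6-311+G(d,p), 32.0 kcal/mol at M06-2X/6-31G(d), 31.8 kcal/mol at ωB97X-D/def2-SVP and 31.4 kcal/mol at ωB97X-D/def2-TZVP.

The third part of your question concerns the open compound and the ring at the two ends. Take the levels in the same order again. For the two with the functional of the geometry, the calculation arrives at a reaction energy in electronic energy between the minima at the two ends of the path at B3LYP-D3(BJ)/def2-SVP in the gas phase that comes to 1.5 kcal/mol and a reaction energy in electronic energy between the minima at the two ends of the path at B3LYP-D3(BJ)/def2-TZVP//B3LYP-D3(BJ)/def2-SVP in the gas phase that comes to 1.8 kcal/mol. The next pair of levels has a reaction energy in electronic energy between the minima at the two ends of the path at M06-2X/6-311+G(d,p)//B3LYP-D3(BJ)/def2-SVP in the gas phase that comes to -3.3 kcal/mol and a reaction energy in electronic energy between the minima at the two ends of the path at M06-2X/6-31G(d)//B3LYP-D3(BJ)/def2-SVP in the gas phase that comes to -5.0 kcal/mol. The last pair has a reaction energy in electronic energy between the minima at the two ends of the path at ωB97X-D/def2-SVP//B3LYP-D3(BJ)/def2-SVP in the gas phase that comes to -3.9 kcal/mol and a reaction energy in electronic energy between the minima at the two ends of the path at ωB97X-D/def2-TZVP//B3LYP-D3(BJ)/def2-SVP in the gas phase that comes to -3.8 kcal/mol.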